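A: Take `c1(NS(c2ccc(c(N(C[CH:5]=[CH2:4])C(=O)CNC(c3sc(C)cc3)=O)[c:9]2)Cl)(=O)=O)ccc(cc1)Cl>>c1(C(NCC(N2C[C@@H:5]([CH2:4])[c:9]3c2c(ccc3S(Nc2ccc(Cl)cc2)(=O)=O)Cl)=O)=O)sc(C)cc1`. C9 is the ring carbon drawn as the radical centre. One neighbour of C9 bears the amide nitrogen and the other bears the sulfonyl group. C5 is the inner alkene carbon of the allyl group on that nitrogen, and C4 is its terminal methylene.

B: Which bonds change?

A: One bond forms, C5-C9, and C4-C5 becomes single. In the product, C4 is a methylene radical on C5. What happens here is a closure of a five-membered ring by an aryl radical at an allyl group.

B: What would a forecaster working only from the drawings expect?

A: The forecaster reasoned that an aryl radical should be very reactive since its unpaired electron would lie in an in-plane orbital with high s character. It judged that the effects of the chlorine ortho to the amide nitrogen and of the sulfonyl group should nearly cancel. It expected the main cost to be the distortion of the ring as it closes. It also expected an early transition state, and it thought the constraint of the small ring should shorten the forming bond somewhat relative to an intermolecular addition.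

B: How long is the forming bond at the transition state?

A: The optimised structure has C5-C9 at 2.34 Å in the transition structure. The guess of 2.30 Å for C5-C9 was 0.04 Å too short.

B: And the alkene bond?

A: For that bond the calculation gives a C4-C5 separation of 1.33 Å in the path's first minimum, C4-C5 at 1.35 Å at the saddle and C4-C5 at 1.49 Å at the path's product end. The new ring bond shows C5-C9 of length 1.52 Å in the path's last minimum.

B: How high is the barrier?

A: Energies now: gas-phase electronic energy is meant, measured from the minimum at the start of the path. The energies and geometries were taken from a neural network potential, OrbMol v2. The closure of the ring comes out with a barrier of 3.7 kcal/mol. The blind forecast of 4.5 kcal/mol for the barrier ended up 0.8 kcal/mol too high. One initial conformer lies behind the barrier.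

B: And the energy of the product side?

A: Here the computation finds a -34.7 kcal/mol reaction energy between the path's two minima. The potential imitates ωB97M-V with def2-TZVPD.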